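In `C[CH:6](C)/[C:7]([C-:1]=[NH2+:3])=[N:8]/N>>C[CH:6](C)[C:1](=[C:7]=[N:8]N)[NH2:3]`, C7 of the reactant carries an isopropyl group, attached through C6, and next to it the carbon C1, which is double-bonded to the nitrogen N3. A carbon-carbon bond forms, a carbon-carbon bond breaks, a carbon-carbon single bond becomes a double bond and a carbon-nitrogen double bond becomes a single bond: this step and the other members of its class, steps that start from one molecule, taken from a public data set and computed anew, share this pattern of bonds. Of a structure only the changing bonds, and which of them have an atom in common, decide on membership; 9 non-hydrogen atoms is the largest member's size. The reactant is an open-chain molecule, neutral overall, with formal charges of opposite sign on neighbouring atoms. C1 bears the negative charge and no hydrogen, and its two neighbours are C7 and N3. N3 bears the positive charge and two hydrogens. C7 has three neighbours: C6, C1 and N8, the last joined to it by a double bond. N8 bears a terminal amino group, and C6 bears two methyl groups and one hydrogen. The bond C6-C7 breaks and the new bond C6-C1 forms. In the same step, C1-C7 rises to a double bond and C1-N3 drops to a single bond. At the saddle point the atoms C6, C7 and C1 form a three-membered ring, and N3 and N8 lie outside it. The product is uncharged at every atom: C1 now bears the isopropyl group and the amino group of N3, and C7 now has two neighbours, C1 and N8, with a double bond to each. The two barriers are taken from the minimum at the reactant end of the path; one level serves throughout, B3LYP-D3(BJ)/def2-SVP, for geometries and harmonic frequencies too; free energies are for an ideal gas at 1 atm, 298.15 K; in this class one molecule passes through the saddle point. Zero-point energy, thermal enthalpy and entropy all change on the way up; the first two changes, and minus the temperature times the third, make the electronic barrier a free energy of activation. This step's barrier goes from 46.0 kcal/mol in electronic energy to 44.0 kcal/mol in free energy: by -2.0 kcal/mol. The entropy term alone comes to -0.3 kcal/mol: a single molecule keeps its translation and nearly all its rotation on the way to the saddle point. In the 114 steps counted for this class the median correction is -1.3 kcal/mol, four in five from -2.2 kcal/mol to -0.5 kcal/mol; this step's correction lies inside that range. With 1.3 kcal/mol taken off, the electronic barrier met the barrier in free energy within 0.9 kcal/mol in at least four of five counted steps; the same serves for a further step of the class. For this step the median correction gives 44.7 kcal/mol, the computed barrier 44.0 kcal/mol: a gap of 0.7 kcal/mol, inside the margin.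

How often such an estimate holds was counted on some computed cases of the class; for further cases it may hold less often.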